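Question: how high is the barrier of the step `C[C:7](=[CH2:2])[C:5](F)=[CH2:8].CC(C)OC[CH:1]=[O:9]>>CC(C)OC[C@@H:1]1[CH2:8][C:5](F)=[C:7](C)[CH2:2][O:9]1`, and how does that number depend on the kind of energy, the level and the medium?

The fluorine sits on C5 and the methyl group on C7, the two inner carbons of the diene, while C2 and C8 are unsubstituted methylene ends. C1 is the aldehyde carbon, double-bonded to O9 and carrying a methylene that leads to the isopropyl ether oxygen. C8-C1 and C2-O9 form, which closes a six-membered ring. C5-C7 rises to a double bond, and C8-C5, C7-C2 and C1-O9 each drop to a single bond. The step drawn here, read from left to right, is a hetero-Diels-Alder reaction of a diene with a heterodienophile.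

The forecaster reasoned that the methyl and the fluorine would be mild donors that raise the reactivity of the diene. It thought that the aldehyde would be a poor partner without a Lewis acid, since the ether oxygen should withdraw only mildly. For the energy of reaction, the forecaster reasoned that two pi bonds would be traded for a new carbon-carbon bond and a new carbon-oxygen bond. It expected a downhill step that would release less than an all-carbon case, because the carbonyl pi bond should be strong and the new carbon-oxygen bond should be the weaker single bond. It also expected the diene to lose its conjugation.

Unless something else is named, an energy here is an electronic energy at ωB97M-V/def2-TZVP on geometries from B3LYP-D3(BJ)/def2-SVP in the gas phase and a barrier is counted from the separated molecules. The calculation gives a barrier that comes to 23.1 kcal/mol in electronic energy above the separated molecules at ωB97M-V/def2-TZVP//B3LYP-D3(BJ)/def2-SVP in the gas phase. The blind forecast of 28.5 kcal/mol for the barrier in electronic energy above the separated molecules at ωB97M-V/def2-TZVP//B3LYP-D3(BJ)/def2-SVP in the gas phase came out 5.4 kcal/mol too high.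

Now the kind of energy. Zero-point energy brings a barrier that comes to 25.0 kcal/mol in electronic energy with zero-point energy above the separated molecules at ωB97M-V/def2-TZVP//B3LYP-D3(BJ)/def2-SVP in the gas phase. Next stands a barrier that comes to 24.3 kcal/mol in enthalpy above the separated molecules at ωB97M-V/def2-TZVP//B3LYP-D3(BJ)/def2-SVP in the gas phase. The move to free energy brings a barrier that comes to 38.2 kcal/mol in free energy (harmonic, 1 atm) above the separated molecules at ωB97M-V/def2-TZVP//B3LYP-D3(BJ)/def2-SVP in the gas phase. The standard state alone changes in a barrier that comes to 36.3 kcal/mol in free energy (harmonic, 1 M) above the separated molecules at ωB97M-V/def2-TZVP//B3LYP-D3(BJ)/def2-SVP in the gas phase.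

The treatment of low modes after Grimme gives each vibration an entropy between that of a harmonic oscillator and that of a free rotor, closer to the rotor the softer the vibration, while zero-point energy and enthalpy stay harmonic. That treatment brings a barrier that comes to 38.8 kcal/mol in free energy (low modes after Grimme, 1 atm) above the separated molecules at ωB97M-V/def2-TZVP//B3LYP-D3(BJ)/def2-SVP in the gas phase. With the other standard state it brings a barrier that comes to 36.9 kcal/mol in free energy (low modes after Grimme, 1 M) above the separated molecules at ωB97M-V/def2-TZVP//B3LYP-D3(BJ)/def2-SVP in the gas phase.

The level of theory comes next. On the geometries optimised at B3LYP-D3(BJ)/def2-SVP, the saddle point's and those of the minima on both sides, the barrier in electronic energy above the separated molecules in the gas phase comes to 16.7 kcal/mol at B3LYP-D3(BJ)/def2-SVP, 21.2 kcal/mol at B3LYP-D3(BJ)/def2-TZVP, 14.8 kcal/mol at PBE0-D3(BJ)/def2-SVP, 19.8 kcal/mol at ωB97X-D/def2-SVP and 23.1 kcal/mol at ωB97M-V/def2-TZVP. Taken one at a time, from B3LYP-D3(BJ)/def2-SVP to B3LYP-D3(BJ)/def2-TZVP//B3LYP-D3(BJ)/def2-SVP the barrier, counted from the separated molecules, rises by 4.5 kcal/mol; both barriers are in electronic energy in the gas phase. From B3LYP-D3(BJ)/def2-SVP to PBE0-D3(BJ)/def2-SVP//B3LYP-D3(BJ)/def2-SVP the barrier, counted from the separated molecules, falls by 1.9 kcal/mol; both barriers are in electronic energy in the gas phase. From B3LYP-D3(BJ)/def2-SVP to ωB97X-D/def2-SVP//B3LYP-D3(BJ)/def2-SVP the barrier, counted from the separated molecules, rises by 3.1 kcal/mol; both barriers are in electronic energy in the gas phase.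

Then the medium changes. Going from the gas phase to a conductor-like polarizable continuum model of acetonitrile at B3LYP-D3(BJ)/def2-SVP, in electronic energy, raises the barrier, counted from the separated molecules, by 2.3 kcal/mol, and going from the gas phase to the SMD (solvation model based on density) continuum model of acetonitrile at B3LYP-D3(BJ)/def2-SVP, in electronic energy, raises the barrier, counted from the separated molecules, by 1.9 kcal/mol. The second medium comes through the same two models: going from the gas phase to a conductor-like polarizable continuum model of toluene at B3LYP-D3(BJ)/def2-SVP, in electronic energy, raises the barrier, counted from the separated molecules, by 1.2 kcal/mol, and going from the gas phase to the SMD (solvation model based on density) continuum model of toluene at B3LYP-D3(BJ)/def2-SVP, in electronic energy, moves the barrier, counted from the separated molecules, by 1.0 kcal/mol: the two values count as about the same.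

The path ends with a reaction energy that comes to -26.9 kcal/mol in electronic energy between the minima at the two ends of the path at ωB97M-V/def2-TZVP//B3LYP-D3(BJ)/def2-SVP in the gas phase. The geometry's own method has a reaction energy that comes to -26.0 kcal/mol in electronic energy between the minima at the two ends of the path at B3LYP-D3(BJ)/def2-SVP in the gas phase. The step has a reaction energy that comes to -29.7 kcal/mol in electronic energy between the separate, relaxed molecules of the two sides at ωB97M-V/def2-TZVP//B3LYP-D3(BJ)/def2-SVP in the gas phase. The blind forecast of -21.0 kcal/mol for the reaction energy in electronic energy between the separate, relaxed molecules of the two sides at ωB97M-V/def2-TZVP//B3LYP-D3(BJ)/def2-SVP in the gas phase came out 8.7 kcal/mol too high.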